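Take the structures as drawn and look at what sits on and next to the reacting atoms: `C/[N+:6]([CH2-:2])=[CH:7]\C#N.FC(F)(F)C(F)(F)[CH:1]=[CH2:9]>>C[N:6]1[CH2:2][C@@H:1](C(F)(F)C(F)(F)F)[CH2:9][C@@H:7]1C#N`. The step drawn here, read from left to right, is a 1,3-dipolar cycloaddition of an azomethine ylide to an alkene.

What sits on the azomethine ylide? Its centre is N6, which carries the positive charge and a methyl group. Its two reacting neighbours are C2 and C7. C2 is a methylene end with the formal negative charge. C7 is joined to N6 by the double bond, and it bears one hydrogen and a cyano group.

And the alkene? Its double bond joins C1 and C9. C1 bears one hydrogen and a pentafluoroethyl group, whose attached carbon carries two fluorines and is joined to a trifluoromethyl end. C9 is a methylene end with two hydrogens.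

Which bonds change? Two bonds form, both between carbons. C7-C9 forms between the cyano-bearing end of the ylide and the methylene end of the alkene. C2-C1 forms between the methylene end of the ylide and the alkene carbon that bears the pentafluoroethyl group. C9-C1 and N6-C7 each drop to a single bond.

What do you get? A five-membered ring of N6, C2, C1, C9 and C7, neutral as drawn, with the formal charges gone. N6 keeps its methyl group, C1 now bears the pentafluoroethyl group and C7 the cyano group, with C9 between them, and both C1 and C7 are stereocentres as drawn.

On geometries from B3LYP-D3(BJ)/def2-SVP throughout: electronic energies in the gas phase, with barriers from the complex of the two partners. A complex of the two molecules lies 8.3 kcal/mol below them at B3LYP-D3(BJ)/def2-SVP, and the saddle point 6.9 kcal/mol below them: counted from the separated molecules the barrier would be negative, so the barriers here count from the complex. Keep basis-set superposition in mind: with a double-zeta basis, partners that sit close use each other's basis functions, so the complex and the saddle point both come out a few kcal/mol too low relative to the separated molecules. Between B3LYP-D3(BJ)/def2-SVP and ωB97M-V/def2-TZVP this step's barrier moves by +1.0 kcal/mol: from 1.4 kcal/mol to 2.4 kcal/mol. Eight of ten of the 308 steps of its class computed alike show a move between +0.4 kcal/mol and +2.5 kcal/mol, with a median of +1.5 kcal/mol: this step lies inside that span. What to allow for on a next step of this class computed alike: 1.1 kcal/mol around the barrier at B3LYP-D3(BJ)/def2-SVP with the class's median added, as in eight of ten or more of these steps. For this step too the sum came within the allowance: 2.9 kcal/mol, 0.5 kcal/mol from its barrier at ωB97M-V/def2-TZVP; taken as it is, the barrier at B3LYP-D3(BJ)/def2-SVP misses that at ωB97M-V/def2-TZVP by 1.0 kcal/mol; this step is itself among the 308 steps counted.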